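How far along its path does the saddle point of this step lie, and where does that place the step among others of its class?

The bonds to be made in `CC(=O)[N-:4]/[N+:5](C)=[N:3]/C(F)(F)F.C[CH:2]=[CH2:6]>>CC(=O)[N:4]1[N:5](C)[N:3](C(F)(F)F)[CH2:6][C@@H:2]1C` are N3-C6 and N4-C2. No bond comes apart entirely: N3-N5 drops to a single bond and C6-C2 drops to a single bond. The two partners are the azimine `CC(=O)[N-]/[N+](C)=N/C(F)(F)F` and the alkene `C=CC`, which is propene, and the product is `CC(=O)N1[C@@H](C)CN(C(F)(F)F)N1C`.

As drawn, from left to right, this step is a 1,3-dipolar cycloaddition of an azimine to an alkene.

The azimine is a chain of three nitrogens, with N5 standing between N4 and N3. N4 carries the formal negative charge and bears the acetyl group. N5 carries the formal positive charge and bears a methyl group. N3 is joined to N5 by the double bond of the chain and bears the trifluoromethyl group. N4-N5 is drawn single on both sides of the arrow.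

In the alkene, the double bond runs between C2 and C6. C2 bears the methyl group and one hydrogen, and C6 is the methylene end with two hydrogens. The two ends of the nitrogen chain go to the two ends of the alkene: N3 goes to the methylene end C6, and N4 goes to C2, the carbon with the methyl group.

Reading round the product as drawn, the ring runs N4, N5, N3, C6, C2 and back to N4, so it has five members, three nitrogens and two carbons. Each nitrogen keeps its group: the acetyl group on N4, the methyl group on N5, the trifluoromethyl group on N3. Each of the three now has three single bonds, and the formal charges of the azimine are gone. C2 keeps its methyl group and is a stereocentre in the drawn product, while C6 is a ring methylene.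

At the saddle point the reacting atoms form a ring of five atoms, and the shape is exo.

How far a bond has come means the share that it has made of its change in Wiberg bond order between the path's two ends; energies are electronic, at B3LYP-D3(BJ)/def2-SVP, in the gas phase, counted from the complex of the two partners.

15.6 kcal/mol is the barrier, -35.3 kcal/mol the reaction energy.

At the saddle point N3-C6 measures 2.07 Å (bond order 0.40) and N4-C2 measures 2.32 Å (bond order 0.31).

There the two forming bonds have come 37% of their way on the mean; in its class, 202 steps computed alike, the median is 39% and eight of ten lie between 34% and 42%: this step lies inside that span.

Up to a reaction energy of -29.3 kcal/mol, their median, these steps make up the more downhill half, with saddle points at a median of 37%; the other half at 39%: in this class the bonds have come less far at the saddle points of the more downhill steps; this step is of the more downhill half.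

Three classes computed alike, in the order of their median reaction energies, each with that median and with the median of how far the bonds have come at its saddle points: 54 steps of the kind a 1,3-dipolar cycloaddition of a nitrile imine to a carbonyl group: -42.9 kcal/mol, 26%; this step's own class, 202 steps: -29.3 kcal/mol, 39%; 36 steps of the kind a [2+2] cycloreversion of a beta-lactam to an alkene and an isocyanate: +13.8 kcal/mol, 66%.

A next step of this step's class has 5 points to allow for around the class's median: eight of ten or more of its steps keep within that; less far the more downhill that next step is.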